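`CC(C)C[C:3](=O)[O:2]/[CH:6]=[CH:7]\[CH:8]=[N:4]\C`

An acyl group sits on O2 and a methyl group on N4 in the reaction as drawn: `CC(C)C[C:3](=O)[O:2]/[CH:6]=[CH:7]\[CH:8]=[N:4]\C>>CC(C)C[C:3](=O)[N:4](C)/[CH:8]=[CH:7]\[CH:6]=[O:2]`.

As drawn, from left to right, this step is a 1,5-shift of an acyl group from oxygen to nitrogen.

What is the reactant? C3 is a carbonyl carbon that bears an isobutyl group, its own carbonyl oxygen and O2. O2 links C3 to C6, one end of a chain of three carbons, C6, C7 and C8, each of which bears one hydrogen. C7-C6 is a double bond, drawn cis, with O2 and C8 on the same side of it. C8 is joined to N4 by a double bond, and N4 bears the methyl group. One end of the molecule is the ester of an enol, and the other end is an imine.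

Which bonds are made and lost between these atoms? N4-C3 forms, and O2-C3 breaks. C3 keeps its carbonyl oxygen and its isobutyl group, and its partner changes from O2 to N4.

Which bonds change their order along the chain? C8-C7 rises to a double bond, and C6-O2 rises to a double bond. N4-C8 drops to a single bond, and C7-C6 drops to a single bond. The isobutyl group, the methyl group and the three hydrogens of the chain carry no bond that changes.

What is new in the product? N4 now bears three carbons, C3, C8 and the methyl group, and it is the nitrogen of an amide. C6 is now an aldehyde carbon, with O2 as its carbonyl oxygen. The new double bond C8-C7 is drawn cis, with N4 and C6 on the same side of it.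

In this class one molecule passes through the saddle point; level, geometries and harmonic frequencies: B3LYP-D3(BJ)/def2-SVP; an ideal gas, 298.15 K, 1 atm; barriers count from the reactant at its lowest located minimum. Added here are the changes in zero-point energy and thermal enthalpy and the entropy term, which is minus the temperature times the change in entropy. In electronic energy 12.1 kcal/mol, in free energy 14.2 kcal/mol: this reaction's correction comes to +2.1 kcal/mol. One molecule keeps its translation and nearly all its rotation: the entropy term alone comes to +3.0 kcal/mol. In the 96 reactions counted for this class the median correction is +2.0 kcal/mol, four in five from +1.2 kcal/mol to +2.5 kcal/mol; here it lies inside that range. A margin of 0.8 kcal/mol around the electronic barrier plus 2.0 kcal/mol took in at least four in five of these reactions: keep it for a further reaction. Here: 12.1 kcal/mol plus 2.0 kcal/mol makes 14.1 kcal/mol, against 14.2 kcal/mol computed: 0.1 kcal/mol apart, inside the margin.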